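In `CSC1CC1` the sulfur atom carries two carbon groups, a methyl group and a cyclopropyl ring, and no hydrogen. The ring has three carbon atoms, one of which is bonded directly to sulfur. The second reactant, `CC(C)C(=O)OO`, is a peracid: an isopropyl group sits on its carbonyl carbon, and that carbon also bears a peroxy chain ending in a hydrogen atom. The labelled reaction is `C[S:5]C1CC1.CC(C)[C:6](=[O:3])[O:1][OH:7]>>C[S@@:5](C1CC1)=[O:7].CC(C)[C:6]([OH:3])=[O:1]`. As drawn, from left to right, this step is an oxidation of a sulfide or thiophene at sulfur by a peracid.

In the sulfide, S5 is the one labelled atom, with two single bonds to carbon. In the peracid, C6 is bonded to the isopropyl carbon, doubly to O3 and singly to O1; O1 is bonded to O7, and O7 carries H7. The chain O3, C6, O1, O7, H7 thus holds every reacting atom of this molecule, and H7 and O3 share no bond in the reactant. All four species are drawn neutral, with no formal charges.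

Two bonds form, two break, and two others change order. S5-O7 forms, so O7 passes from the peracid to sulfur. O7-O1 breaks, which opens the peroxy link. O7-H7 breaks and H7-O3 forms, so the hydrogen passes to the oxygen drawn as carbonyl oxygen in the reactant. C6-O3 drops to a single bond, and O1-C6 rises to a double bond.

What is new in the products, `C[S@:5](=[O:7])C1CC1` and `CC(C)[C:6](=[O:1])[OH:3]`, is the oxygen on sulfur, drawn with a double bond and a defined configuration at S5, and the carboxyl group, in which O1 is now the carbonyl oxygen and O3 carries the former H7. The methyl group and the closed cyclopropyl ring stay on S5, and the isopropyl group stays on C6.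

Counted from the complex of the two partners: electronic energies, gas phase, geometries from B3LYP-D3(BJ)/def2-SVP throughout. From the separated molecules this step's barrier at B3LYP-D3(BJ)/def2-SVP reads 1.4 kcal/mol; they first bind to a complex 10.3 kcal/mol below them, and from that complex the barriers here are counted. The depth of the complex is no sharp number here: in a double-zeta basis close partners borrow each other's basis functions, and that lowers both the complex and the transition state by a few kcal/mol against the separated molecules. From B3LYP-D3(BJ)/def2-SVP to ωB97M-V/def2-TZVP this step's barrier goes from 11.7 kcal/mol to 19.9 kcal/mol: by +8.2 kcal/mol. Of its class 75 steps are computed alike: for them that move has a median of +6.7 kcal/mol, and eight of ten lie between +6.0 kcal/mol and +8.0 kcal/mol: this step lies over the upper end of that span. What to allow for on a next step of this class computed alike: 1.3 kcal/mol around the barrier at B3LYP-D3(BJ)/def2-SVP with the class's median added, as in eight of ten or more of these steps. This step's own sum, 18.4 kcal/mol, misses its barrier at ωB97M-V/def2-TZVP by 1.5 kcal/mol: more than the allowance; with nothing added the two barriers lie 8.2 kcal/mol apart; this step is one of the 75 steps counted.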